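Put yourselves in the forecaster's seat. You are handed the structures, the bonds that change, the level and the medium, and that is your whole stock of information. What you cannot see is any number from the calculation. Here is the step as drawn: `COC(=O)[CH:7]=[N+:9]=[N-:3].Brc1ccc(C[C:5]#[CH:4])cc1>>COC(=O)[C@@H:7]1[N:9]=[N:3][CH:4]=[C:5]1Cc1ccc(Br)cc1`. The step drawn here, read from left to right, is a 1,3-dipolar cycloaddition of a diazo compound to an alkyne. Partner A is `COC(=O)[CH:7]=[N+:9]=[N-:3]`, which bears N3, C7 and N9, and partner B is `[CH:4]#[C:5]Cc1ccc(Br)cc1`, which bears C4 and C5.

Read the drawing with me. C7 carries the ester group and one hydrogen, and it is bonded to N9, which is bonded to the terminal nitrogen N3. In partner B, C4 is the end of the triple bond and carries a hydrogen, while C5 carries the methylene group that leads to the bromine-bearing ring. Two bonds form, C7-C5 and N3-C4, and the product holds a ring of five atoms. C7-N9 drops to a single bond, and the triple bond C5-C4 appears as a double bond in the ring.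

What can you say from this alone? The forecaster judged the alkyne to be essentially unactivated. It reasoned that such alkynes were poor partners for diazo esters, and it expected the barrier above the complex to reflect that. The forecaster also reasoned that the two ends of the dipole would differ strongly. It expected the nucleophilic end C7 to reach for C5 and N3 to trail toward C4. C7-C5 should be the more developed bond at the transition state, while N3-C4 would still lag at a greater distance. The forecaster reasoned that both bonds would still be long and the alkyne only partly bent, and it concluded that the transition state would be central.

Now open the calculation. The path has a single stage. How long is the carbon-carbon contact at the saddle point? The optimised structure has a C7-C5 distance of 2.24 Å at the transition state. The forecast of 2.22 Å for C7-C5 came out 0.02 Å too short, which counts as a hit. And the contact between nitrogen and carbon? The same structure has an N3-C4 distance of 2.21 Å. The forecast of 2.58 Å for N3-C4 came out 0.37 Å too long. For scale, the path ends with a C7-C5 distance of 1.50 Å at the product end of the path and an N3-C4 distance of 1.42 Å.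

Turn from distances to bonding. Bond orders are Wiberg bond orders in the IAO basis and charges are IAO charges, at B3LYP-D3(BJ)/def2-SVP. What do the new bonds look like at the saddle point? The bond order of C7-C5 at the transition state, 0.31, and that of N3-C4, 0.31, are about the same. Among the bonds already present, you find C7-N9 with a bond order of 1.25 at the transition state, C5-C4 with a bond order of 2.52 and N9-N3 with a bond order of 2.30. How far have the new bonds come? C7-C5 has made 31% of its change in bond order, and N3-C4 has made 28% of its change in bond order. The two forming bonds have made 29% of their change in bond order on average. The blind forecast that the transition state would be central does not hold: the saddle point is early.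

Has charge moved between the partners at this point? Partner A has given up 0.05 e of charge at the transition state, and partner B has taken up 0.05 e of charge at the transition state.

Now for the energies. Unless something else is named, barriers are counted from the complex of the two partners and given in free energy (harmonic, 1 atm), in the gas phase, at ωB97M-V/def2-TZVP//B3LYP-D3(BJ)/def2-SVP. What does it cost to bend each partner? The electronic distortion energy of partner A at B3LYP-D3(BJ)/def2-SVP in the gas phase, 21.9 kcal/mol, is larger than that of partner B, 11.9 kcal/mol. Set against that distortion stands an electronic interaction energy of -21.2 kcal/mol between the two distorted partners at the transition state at B3LYP-D3(BJ)/def2-SVP in the gas phase. Which orbital pairing lies closer? The gap from the HOMO of partner B to the LUMO of partner A at B3LYP-D3(BJ)/def2-SVP, 4.6 eV, is smaller than the gap from the HOMO of partner A to the LUMO of partner B at B3LYP-D3(BJ)/def2-SVP, 6.1 eV. And what waits at the end of the path? The calculation gives a reaction energy that comes to -35.7 kcal/mol between the minima at the two ends of the path, in free energy (harmonic, 1 atm) at ωB97M-V/def2-TZVP//B3LYP-D3(BJ)/def2-SVP in the gas phase.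

So how high is the climb? One way of counting gives a barrier that comes to 12.7 kcal/mol above the separated molecules, in electronic energy at B3LYP-D3(BJ)/def2-SVP in the gas phase. The other count gives a barrier that comes to 28.3 kcal/mol above the complex of the two partners, in free energy (harmonic, 1 atm) at ωB97M-V/def2-TZVP//B3LYP-D3(BJ)/def2-SVP in the gas phase. The blind forecast of 27.5 kcal/mol for the barrier in free energy (harmonic, 1 atm) above the complex of the two partners at ωB97M-V/def2-TZVP//B3LYP-D3(BJ)/def2-SVP in the gas phase came out 0.8 kcal/mol too low, which counts as a hit.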